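`C[BH-:6](C)/[O+:7]=[CH:1]/CC1CCCC1`

Boron B6 in this adduct carries two methyl groups and the hydrogen H6, and it is bonded to the oxygen O7. As drawn, B6 bears a formal negative charge and O7 a formal positive one. O7 is double-bonded to C1, which carries one hydrogen and a cyclopentylmethyl chain. The reaction as drawn is `C[BH-:6](C)/[O+:7]=[CH:1]/CC1CCCC1>>C[B:6](C)[O:7][CH2:1]CC1CCCC1`. As drawn, from left to right, this step is a hydride shift from boron to carbon in the Lewis adduct of a borane and a carbonyl compound. The bond H6-C1 forms and B6-H6 breaks, while C1-O7 drops to a single bond.

From these structures one would expect C1 to be strongly electrophilic, with the hydride close at hand on boron. The forecaster reasoned that the two methyl groups would make the boron-hydrogen bond more hydridic and should lower the barrier. It expected the chain on C1 to reduce the electrophilicity of that carbon only marginally and to offer no hindrance to the small hydride. The forecaster judged that the cyclic arrangement would carry some cost, and that the charged, polarized reactant would run on readily once the hydride began to move. For the overall change, the forecaster reasoned that a weak dative link between boron and oxygen would give way to a strong covalent one. It expected a normal carbon-oxygen single bond and a new carbon-hydrogen bond to appear as well, with all charge separation quenched. Such a change should be exothermic.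

To put numbers on this, barriers are counted from the reactant at its lowest located minimum; unless something else is named they are given in electronic energy, in the gas phase, at ωB97M-V/def2-TZVP//B3LYP-D3(BJ)/def2-SVP. The calculation gives the shift an 11.6 kcal/mol barrier in electronic energy above the reactant at its lowest located minimum at ωB97M-V/def2-TZVP//B3LYP-D3(BJ)/def2-SVP in the gas phase. On the height of that saddle point, the blind forecast of 8.0 kcal/mol for the barrier in electronic energy above the reactant at its lowest located minimum at ωB97M-V/def2-TZVP//B3LYP-D3(BJ)/def2-SVP in the gas phase lies 3.6 kcal/mol under the calculated value. Keeping the structures of the saddle point and of the minima on both sides as B3LYP-D3(BJ)/def2-SVP gave them, the barrier in electronic energy above the reactant at its lowest located minimum in the gas phase is 12.4 kcal/mol at B3LYP-D3(BJ)/def2-SVP, 12.0 kcal/mol at B3LYP-D3(BJ)/def2-TZVP, 11.9 kcal/mol at M06-2X/def2-TZVP, 12.0 kcal/mol at ωB97X-D/def2-TZVP and 11.6 kcal/mol at ωB97M-V/def2-TZVP.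

Three of these levels can be set against the level of the geometry. Set against B3LYP-D3(BJ)/def2-SVP, B3LYP-D3(BJ)/def2-TZVP//B3LYP-D3(BJ)/def2-SVP moves the barrier, counted from the reactant at its lowest located minimum, by 0.4 kcal/mol, which counts as about the same, both in electronic energy in the gas phase. In the next comparison, set against B3LYP-D3(BJ)/def2-SVP, M06-2X/def2-TZVP//B3LYP-D3(BJ)/def2-SVP moves the barrier, counted from the reactant at its lowest located minimum, by 0.5 kcal/mol, which counts as about the same, both in electronic energy in the gas phase. Finally, set against B3LYP-D3(BJ)/def2-SVP, ωB97X-D/def2-TZVP//B3LYP-D3(BJ)/def2-SVP moves the barrier, counted from the reactant at its lowest located minimum, by 0.4 kcal/mol, which counts as about the same, both in electronic energy in the gas phase.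

The step ends in `CB(C)OCCC1CCCC1`. The path has a reaction energy in electronic energy between the minima at the two ends of the path at ωB97M-V/def2-TZVP//B3LYP-D3(BJ)/def2-SVP in the gas phase that comes to -45.3 kcal/mol. The calculation also returns a reaction energy in electronic energy between the minima at the two ends of the path at B3LYP-D3(BJ)/def2-SVP in the gas phase that comes to -45.5 kcal/mol. Its counterpart for separated species is a reaction energy in electronic energy between the separate, relaxed molecules of the two sides at ωB97M-V/def2-TZVP//B3LYP-D3(BJ)/def2-SVP in the gas phase that comes to -45.1 kcal/mol. The blind forecast of -35.0 kcal/mol for the reaction energy in electronic energy between the separate, relaxed molecules of the two sides at ωB97M-V/def2-TZVP//B3LYP-D3(BJ)/def2-SVP in the gas phase lies 10.1 kcal/mol over the calculated value.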